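`N#Cc1cccc(-[c:9]2[n:4][n:3][cH:2][n:10][n:7]2)c1.CO[C:5]#[CH:8]`

I see a ring of four nitrogens and two carbons next to a small alkyne: what happens between them, and how high is the barrier?

Begin with the groups on the reacting atoms. C9 carries a phenyl ring that bears a cyano group, while C2 carries only a hydrogen. On the alkyne, C5 carries the methoxy group and C8 carries only a hydrogen. Within the ring, C9 and C2 stand opposite each other, with N4 and N3 on one side and N7 and N10 on the other.

The reaction as drawn is `N#Cc1cccc(-[c:9]2[n:4][n:3][cH:2][n:10][n:7]2)c1.CO[C:5]#[CH:8]>>CO[C:5]1=[CH:8][C@:9]2(c3cccc(C#N)c3)[N:4]=[N:3][C@H:2]1[N:10]=[N:7]2`.

The step drawn here, read from left to right, is a Diels-Alder reaction of an azine with an alkyne.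

Two bonds form, C9-C8 and C2-C5, so C8 and C5 come to bridge the ring. As drawn, N4-N3 and N7-N10 rise to double bonds, while C9-N4, C9-N7, N3-C2 and N10-C2 drop to single bonds and C5-C8 drops from a triple to a double bond.

Let me tell you how a forecaster reasoned from these drawings. The forecaster thought that the methoxy group would push density onto C8, the carbon remote from the oxygen. It reasoned that C8 would be the nucleophilic end of the alkyne and would attack C9. The forecaster argued that C9-C8 should therefore change before C2-C5. It expected a single event, with one stage on the path and one transition state. It judged that this transition state would be central. The forecaster argued that a small orbital gap and the strong methoxy donor would keep the barrier in check.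

Now walk along the path with the calculation. Unless something else is named, an energy here is an electronic energy at B3LYP-D3(BJ)/def2-SVP in the gas phase and a barrier is counted from the complex of the two partners. Charges are IAO charges and bond orders are Wiberg bond orders in the IAO basis.

Keep your eye on C9 and C8, and on C2 and C5: 2% of the way along the stretch of the path in which the bonds change, the electronic energy at B3LYP-D3(BJ)/def2-SVP in the gas phase lies 11.1 kcal/mol above the complex of the two partners; C9-C8 measures 2.61 Å (bond order 0.05), C2-C5 measures 2.58 Å (0.05).

Where does the transition state lie? The transition state lies at 42% of the stretch of the path in which the bonds change. As to its character, the blind forecast that the transition state would be central does not hold: judged by how far the bond changes have come at the transition state, 30% on average (under 40% early, over 60% late), the transition state is early; the per cent of the stretch says where it lies on the way, which is another measure.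

Do C9-C8 and C2-C5 change together or one after the other? The blind forecast that C9-C8 would change before C2-C5 along the path has the numbers leaning against it: they put C2-C5 ahead, though not by enough on every measure for a firm call. C9-C8 reaches half of its change at 58% of the stretch of the path in which the bonds change, and C2-C5 reaches half of its change at 53% of that stretch.

And how many stages does the path pass through? The blind forecast that the path would run in one stage holds: the path has a single stage.

How high is the barrier at that transition state? The calculation arrives at a barrier that comes to 21.7 kcal/mol in electronic energy above the complex of the two partners at ωB97M-V/def2-TZVP//B3LYP-D3(BJ)/def2-SVP in the gas phase. Beside it stands a barrier that comes to 20.4 kcal/mol in electronic energy above the complex of the two partners at B3LYP-D3(BJ)/def2-SVP in the gas phase. The blind forecast of 15.0 kcal/mol for the barrier in electronic energy above the complex of the two partners at B3LYP-D3(BJ)/def2-SVP in the gas phase turned out 5.4 kcal/mol too low.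

Return to C9 and C8, and to C2 and C5: 73% of the way along the stretch of the path in which the bonds change, the electronic energy at B3LYP-D3(BJ)/def2-SVP in the gas phase lies 0.5 kcal/mol above the complex of the two partners; C9-C8 measures 1.95 Å (bond order 0.70), C2-C5 measures 1.74 Å (0.78).

At 73% of that stretch the path is not yet at its end: the energy there lies 36.9 kcal/mol above the minimum at the product end of the path. The whole path has a -36.4 kcal/mol reaction energy in electronic energy between the minima at the two ends of the path at B3LYP-D3(BJ)/def2-SVP in the gas phase.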